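`CC(=O)c1ccc([C:8](=O)[O:9]/[CH:5]=[CH:3]\[C:1](C)=[O:2])cc1>>CC(=O)c1ccc([C:8](=O)[O:2]/[C:1](C)=[CH:3]\[CH:5]=[O:9])cc1`

`C[C:1](=[O:2])/[CH:3]=[CH:5]\[O:9][C:8](=O)C1OCCO1>>C/[C:1]([O:2][C:8](=O)C1OCCO1)=[CH:3]/[CH:5]=[O:9]`

As drawn, from left to right, either reaction is a 1,5-shift of an acyl group between the two oxygens of an enol ester of a 1,3-dicarbonyl compound.

The single change between the two structures is the group on C8, the carbonyl carbon of the acyl unit: the 4-acetylphenyl member carries a benzene ring there, bonded to C8 through one ring carbon and with an acetyl group para to that carbon, and the 1,3-dioxolan-2-yl member carries a five-membered ring, bonded to C8 through the ring carbon that lies between the two ring oxygens. Everything else is common to both. Each reactant is an enol ester built on a four-carbon chain: a methyl group on C1, C1 double-bonded to the ketone oxygen O2, a single bond from C1 to C3, a double bond from C3 to C5, and on C5 the oxygen O9, which bears the acyl carbon C8. C1 and O9 stand on the same side of that double bond. In the reaction the new bond O2-C8 forms and O9-C8 breaks. Along the chain, C1-C3 rises to a double bond, C5-O9 rises to a double bond, O2-C1 drops to a single bond and C3-C5 drops to a single bond. The changed group is attached directly to an atom that gains one bond and loses one. None of the bonds of the acetyl group in the 4-acetylphenyl member is drawn as changing. Each product is an isomer of its reactant: an enol ester again, with the acyl unit on O2, the methyl group still on C1 and an aldehyde at C5, and with O2 and C5 on the same side of the double bond.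

The kind of energy and the level stay the same throughout: electronic energy, at B3LYP-D3(BJ)/def2-SVP; a barrier means, for both members, the height above the reactant at its lowest located minimum; gaps of 1.0 kcal/mol or less are left uncalled; the geometries come from the gas phase for both media. In the gas phase, the 4-acetylphenyl member has a barrier of 18.9 kcal/mol and the 1,3-dioxolan-2-yl member one of 16.0 kcal/mol; the gap is 2.9 kcal/mol, and the lower barrier is the 1,3-dioxolan-2-yl member's. For the 4-acetylphenyl member the barrier in a conductor-like polarizable continuum model of toluene is 18.6 kcal/mol, for the 1,3-dioxolan-2-yl member it is 14.8 kcal/mol; the 1,3-dioxolan-2-yl member's is the lower by 3.8 kcal/mol. From the gas phase to the conductor-like model of toluene the 4-acetylphenyl member's barrier moves by -0.3 kcal/mol and the 1,3-dioxolan-2-yl member's by -1.2 kcal/mol: the gap (the 1,3-dioxolan-2-yl member's barrier less the 4-acetylphenyl member's) goes from -2.9 kcal/mol to -3.8 kcal/mol and so moves by 0.9 kcal/mol. For the 311 pairs counted in this class, which 235 reactions make up, a barrier's move has a median size of 0.3 kcal/mol, a gap's move one of 0.2 kcal/mol, and eight of ten gaps move by no more than 0.5 kcal/mol; of the 175 pairs whose gap is called in the gas phase, the order in the conductor-like model of toluene is the same in 158, the reverse in none and too close to call in 17; this pair is one of those counted. With a further pair of the class in view, the gap in the gas phase stands for the gap in the conductor-like model of toluene, give or take 0.5 kcal/mol in eight cases of ten; the barriers themselves move somewhat further: 0.3 kcal/mol in the median against 0.2 kcal/mol, less than twice as far; none of these numbers says how accurate the continuum model is. Here the gap moves by 0.9 kcal/mol, which is beyond the allowance of 0.5 kcal/mol; the order of the two holds, with the 1,3-dioxolan-2-yl member the lower in the gas phase as in the conductor-like model of toluene.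

How often such an estimate holds was counted on some computed cases of the class; for further cases it may hold less often.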